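The bonds to be made and changed carry their atom labels in the reaction as drawn: `C[C:7]#[N+:8][S-:6].c1coc([CH:9]=[O:4])n1>>C[C:7]1=[N:8][S:6][C@H:9](c2ncco2)[O:4]1`. The step drawn here, read from left to right, is a 1,3-dipolar cycloaddition of a nitrile sulfide to a carbonyl group. Two bonds form: C7-O4 joins the nitrile carbon to the carbonyl oxygen, and S6-C9 joins the terminal sulfur to the carbonyl carbon. No atom pair loses its bond altogether: C7-N8 drops from a triple to a double bond, and O4-C9 drops from a double to a single bond. The nitrile sulfide `C[C:7]#[N+:8][S-:6]` carries a methyl group on C7, a formal positive charge on N8 and a formal negative charge on S6. Its partner `[O:4]=[CH:9]c1ncco1` is an aldehyde: C9 bears one hydrogen and an oxazole ring, attached at the ring carbon that stands between the ring oxygen and the ring nitrogen. The product `C[C:7]1=[N:8][S:6][C@H:9](c2ncco2)[O:4]1` is a single neutral molecule with a second five-membered ring beside the oxazole ring, and this second ring contains one oxygen, one sulfur, one nitrogen and two carbons. Its atoms run C7, N8, S6, C9, O4 and back to C7. The formal charges on N8 and S6 are gone. C9 is a stereocentre in the product, drawn as one configuration. The level is B3LYP-D3(BJ)/def2-SVP in the gas phase, for geometries and harmonic frequencies too; for both reaction energies the reactant side's energy is taken off the product side's: a difference between the separate, relaxed molecules of the two sides; throughout this class two molecules become one; 298.15 K, every species an ideal gas at 1 atm. In electronic energy the reaction energy is -32.5 kcal/mol, in free energy -16.8 kcal/mol: this step's correction comes to +15.7 kcal/mol. By itself the entropy term is +13.2 kcal/mol: of two molecules' translation and rotation only one molecule's is left in the product; the rest of the correction, +2.5 kcal/mol, is zero-point energy and thermal enthalpy. Taking every class together, over 22,021 computed steps in which two molecules become one, none larger than 28 non-hydrogen atoms, the median of the corrections is +18.1 kcal/mol and four in five fall between +16.1 kcal/mol and +19.7 kcal/mol; for a similar step of a class not counted here: add 18.1 kcal/mol to its electronic reaction energy; margin 2.0 kcal/mol. That count is mostly of cycloadditions, though, and a whole class of any kind can lie outside its margin, often at about 15 kcal/mol. In this one class 63 steps are counted: median correction +17.1 kcal/mol, four fifths of them between +15.7 kcal/mol and +18.1 kcal/mol; this step's own correction lies at the lower end of that range. On a further step of the class the estimate of the reaction energy in free energy is its electronic reaction energy plus 17.1 kcal/mol, give or take 1.4 kcal/mol, as far as that range reaches from the median; what the margin covers is the correction's spread, not the error of a reaction energy. Here the rule by the count of molecules yields -14.4 kcal/mol and the calculation -16.8 kcal/mol: a gap of 2.4 kcal/mol, outside that rule's margin of 2.0 kcal/mol. Worked with the class's median, -32.5 kcal/mol plus 17.1 kcal/mol comes to -15.4 kcal/mol, 1.4 kcal/mol from the computed -16.8 kcal/mol, inside the class's margin of 1.4 kcal/mol; of the two the class's rule lands nearer. On the same geometries the more reliable ωB97M-V/def2-TZVP gives this step an electronic reaction energy of -40.8 kcal/mol.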